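Student: What does each molecule bring to this step, and which bonds are new on the product side?

Tutor: Look at the groups on the reacting atoms in the drawing: `F/[CH:7]=[CH:5]/[CH:8]=[CH2:3].CO/[CH:2]=[CH:6]/C=O>>CO[C@H:2]1[C@@H:7](F)[CH:5]=[CH:8][CH2:3][C@@H:6]1C=O`. As drawn, from left to right, this step is a Diels-Alder reaction. The molecule on the left, `[CH2:3]=[CH:8]/[CH:5]=[CH:7]/F`, is the diene, a chain of four carbons in the sequence C7, C5, C8, C3, with double bonds at C5-C7 and C3-C8 and a single bond at C8-C5 between them. Fluorine sits on the chain end C7, and the other end, C3, is a methylene end. The molecule on the right, `CO/[CH:2]=[CH:6]/C=O`, is the dienophile. Its double bond C6-C2 has a methoxy group on C2 and a formyl group on C6, drawn trans across that bond, and each of these two carbons also carries one hydrogen. The product, `CO[C@H:2]1[C@@H:7](F)[CH:5]=[CH:8][CH2:3][C@@H:6]1C=O`, is a single molecule with a six-membered ring of C2, C7, C5, C8, C3 and C6. Two bonds are new in it: C3-C6 forms between the methylene end and the formyl-bearing carbon, and C7-C2 forms between the two carbons bearing fluorine and the methoxy group. Three double bonds are gone: C5-C7, C3-C8 and C6-C2 each drops to a single bond. C8-C5 rises to a double bond, the one double bond of the ring. C2, C7 and C6 are drawn as stereocentres.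

By reaction energy is meant the difference between the separate, relaxed molecules of the two sides; both levels are run on one set of geometries, from B3LYP-D3(BJ)/def2-SVP; the energies are electronic, in the gas phase. From B3LYP-D3(BJ)/def2-SVP to B3LYP-D3(BJ)/def2-TZVP this step's reaction energy goes from -34.7 kcal/mol to -26.2 kcal/mol: the reaction energy shifts by +8.5 kcal/mol. Over 4,069 counted steps of this class, the median shift is +7.6 kcal/mol, with eight of ten between +5.0 kcal/mol and +8.9 kcal/mol; among those counted, this step lies inside that span. For a further step of this class, its reaction energy at B3LYP-D3(BJ)/def2-SVP plus 7.6 kcal/mol stands for the one at B3LYP-D3(BJ)/def2-TZVP, allowing 2.6 kcal/mol, as far as that span reaches from the median; the margin tells how well the one level can stand in for the other in this class, not how accurate either is. Worked on this step, -34.7 kcal/mol plus 7.6 kcal/mol makes -27.1 kcal/mol; the calculation at B3LYP-D3(BJ)/def2-TZVP has -26.2 kcal/mol, 0.9 kcal/mol away, inside the margin. B3LYP-D3(BJ)/def2-TZVP puts this step's reaction energy too high: on the same geometries ωB97M-V/def2-TZVP gives -37.1 kcal/mol.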